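Faced with `C[C:8](=[O:6])[O:7][CH2:3][C@@H:9](C)C=O>>C[C:8]([OH:6])=[O:7].C[C:9](C=O)=[CH2:3]`, the forecaster pictured a cyclic transfer through a six-membered ring of C3, O7, C8, O6, H9 and C9. As drawn, from left to right, this step is an ester pyrolysis (syn elimination of an acid from a carboxylic or carbonic ester). In the drawn reactant, O7 links the acetyl carbon C8 to the methylene carbon C3, O6 is the carbonyl oxygen on C8, and C9 carries H9, a methyl group and an aldehyde group. H9-O6 forms, while H9-C9 and C3-O7 break. C9-C3 rises to a double bond, O7-C8 gains double-bond character, and C8-O6 drops to a single bond. In the product `C=C(C)C=O`, the new double bond stands next to the aldehyde carbonyl.

The forecaster reasoned that H9 should be easier to move, given its place next to the aldehyde. It expected the new conjugation with that aldehyde to stabilise the developing double bond. The forecaster thought the cyclic elimination demanding all the same, so it expected a barrier only somewhat below that of a plain alkyl acetate. For the geometry, the forecaster assumed that the carbon-oxygen bond would break ahead of the hydrogen transfer. It expected C3-O7 to be strongly stretched and H9 to stand roughly midway between C9 and O6. The forecaster pictured the carbon-oxygen bond as largely gone and the new double bond as only partly developed, and it concluded that the transition state would be central.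

How high is the climb? The level is PBE0-D3(BJ)/def2-SVP//B3LYP-D3(BJ)/def2-SVP in the gas phase and the energies are given in free energy (harmonic, 1 M), unless something else is named; a barrier is counted from the minimum at the reactant end of the path. The calculation gives a barrier in free energy (harmonic, 1 M) above the minimum at the reactant end of the path at PBE0-D3(BJ)/def2-SVP//B3LYP-D3(BJ)/def2-SVP in the gas phase that comes to 34.0 kcal/mol. The blind forecast of 38.0 kcal/mol for the barrier in free energy (harmonic, 1 M) above the minimum at the reactant end of the path at PBE0-D3(BJ)/def2-SVP//B3LYP-D3(BJ)/def2-SVP in the gas phase lies 4.0 kcal/mol over the calculated value. The step as drawn also carries a 7.8 kcal/mol reaction energy in free energy (harmonic, 1 M) between the minima at the two ends of the path at PBE0-D3(BJ)/def2-SVP//B3LYP-D3(BJ)/def2-SVP in the gas phase. The path has a single stage.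

Next come the distances around the ring. The transferred hydrogen starts with an H9-C9 distance of 1.10 Å at the reactant end of the path on the carbon side and stands at an H9-C9 distance of 1.52 Å at the transition state. On the oxygen side, the path ends with an H9-O6 distance of 0.98 Å at the product end of the path, and the transition state has an H9-O6 distance of 1.13 Å at the transition state. The forecast of 1.35 Å for H9-O6 is 0.22 Å longer than the calculated value. The bond to the leaving oxygen starts with a C3-O7 distance of 1.43 Å at the reactant end of the path and stands at a C3-O7 distance of 1.74 Å at the transition state. The forecast of 2.10 Å for C3-O7 is 0.36 Å longer than the calculated value.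

How far has each bond come? By bond order is meant the Wiberg bond order in the IAO basis, by charge the IAO charge, at B3LYP-D3(BJ)/def2-SVP. The optimised structure has a bond order of 0.53 for H9-O6 at the transition state, a bond order of 0.28 for H9-C9 and a bond order of 0.56 for C3-O7. Around the ring it also has a bond order of 1.21 for C9-C3, a bond order of 1.44 for O7-C8 and a bond order of 1.38 for C8-O6. The migrating hydrogen carries a charge of 0.15 e on H9 at the reactant end of the path and a charge of 0.32 e on H9 at the transition state. Along the path H9-C9 and H9-O6 change together, and H9-C9 and H9-O6 are about equally far along at the transition state. H9-C9 stands at 71% of its change in bond order at the transition state, and H9-O6 stands at 66% of its change in bond order. C3-O7 stands at 39% of its change in bond order. At the transition state, H9-C9 is further along than C3-O7, and at the transition state, C3-O7 is less advanced than H9-O6. The forecaster's guess that the carbon-oxygen bond would break ahead of the hydrogen transfer does not hold. On average the three forming and breaking bonds stand at 59% of their change in bond order at the transition state. The blind forecast that the transition state would be central holds: the saddle point is central.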